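What number should I quote as the barrier of this step, when one saddle point seems to come with several?

Let us start from the drawing: `CO[C:9](=O)[C@:3]1(C)[CH:7]=[CH:2][C:4](C)=[CH:5]1>>CO[C:9](=O)[C@@H:5]1[C:3](C)=[CH:7][CH:2]=[C:4]1C`. The five-membered ring holds C3, C7, C2, C4 and C5. C3 is the one saturated ring carbon, and it carries a methyl group and the ester group, attached through the carbonyl carbon C9, which also bears a methoxy group. The ring neighbours of C3 are C7 and C5, each with one hydrogen. The second methyl group stands on C4, next to C5. C9-C3 breaks and C9-C5 forms. C3-C7 rises to a double bond, C4-C2 rises to a double bond, C5-C4 drops to a single bond and C2-C7 drops to a single bond.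

The step drawn here, read from left to right, is a [1,5]-sigmatropic shift of an acyl group around a cyclopentadiene ring.

From the structures alone, the forecaster reasoned that a carbonyl-bearing group would move around the ring more easily than an alkyl group, because its pi system could interact with the diene end. It expected the methoxy group to make C9 less willing to accept electron density than an aldehyde or ketone carbon, which should push the barrier up. For the energy of the whole step, the forecaster reasoned that two methyl groups on alkene carbons would stabilise the double bonds. The forecaster judged that the ester carbonyl would be conjugated with the diene in neither isomer. It expected the loss of the quaternary centre to help and the product to be the more stable isomer.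

Before any energy, we fix the footing: unless something else is named, an energy here is an electronic energy at ωB97M-V/def2-TZVP on geometries from B3LYP-D3(BJ)/def2-SVP in the gas phase and a barrier is counted from the reactant at its lowest located minimum. Counted that way, the climb comes to a 31.1 kcal/mol barrier in electronic energy above the reactant at its lowest located minimum at ωB97M-V/def2-TZVP//B3LYP-D3(BJ)/def2-SVP in the gas phase. On the height of the climb, the blind forecast of 27.0 kcal/mol for the barrier in electronic energy above the reactant at its lowest located minimum at ωB97M-V/def2-TZVP//B3LYP-D3(BJ)/def2-SVP in the gas phase was 4.1 kcal/mol too low.

Now to your question, starting with the zero. The count can also start from the end of the path itself, and there the calculation has a 31.1 kcal/mol barrier in electronic energy above the minimum at the reactant end of the path at ωB97M-V/def2-TZVP//B3LYP-D3(BJ)/def2-SVP in the gas phase.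

The second choice is the method. Level after level on the same structures (the saddle point and the minima on both sides, from B3LYP-D3(BJ)/def2-SVP), the barrier in electronic energy above the reactant at its lowest located minimum in the gas phase reads 28.3 kcal/mol at B3LYP-D3(BJ)/def2-SVP, 29.8 kcal/mol at B3LYP-D3(BJ)/def2-TZVP, 29.4 kcal/mol at M06-2X/6-311+G(d,p), 29.3 kcal/mol at M06-2X/def2-TZVP and 31.1 kcal/mol at ωB97M-V/def2-TZVP. Each of these can be set against the geometry's own level. With B3LYP-D3(BJ)/def2-SVP as the reference, B3LYP-D3(BJ)/def2-TZVP//B3LYP-D3(BJ)/def2-SVP gives a barrier, counted from the reactant at its lowest located minimum, that is 1.5 kcal/mol higher, in electronic energy in the gas phase. The next comparison runs the same way: with B3LYP-D3(BJ)/def2-SVP as the reference, M06-2X/6-311+G(d,p)//B3LYP-D3(BJ)/def2-SVP gives a barrier, counted from the reactant at its lowest located minimum, that is 1.1 kcal/mol higher, in electronic energy in the gas phase. The third reads like this: with B3LYP-D3(BJ)/def2-SVP as the reference, M06-2X/def2-TZVP//B3LYP-D3(BJ)/def2-SVP moves the barrier, counted from the reactant at its lowest located minimum, by no more than 1.0 kcal/mol, in electronic energy in the gas phase: the two values count as about the same.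

That leaves where the step leads. The step shows a reaction energy of -2.6 kcal/mol in electronic energy between the minima at the two ends of the path at ωB97M-V/def2-TZVP//B3LYP-D3(BJ)/def2-SVP in the gas phase. It also has a reaction energy of -2.7 kcal/mol in electronic energy between the reactant and the product, each at its lowest located minimum at ωB97M-V/def2-TZVP//B3LYP-D3(BJ)/def2-SVP in the gas phase. The calculation adds a reaction energy of -4.0 kcal/mol in electronic energy between the minima at the two ends of the path at B3LYP-D3(BJ)/def2-SVP in the gas phase. The blind forecast of -4.0 kcal/mol for the reaction energy in electronic energy between the reactant and the product, each at its lowest located minimum at ωB97M-V/def2-TZVP//B3LYP-D3(BJ)/def2-SVP in the gas phase was 1.3 kcal/mol too low, which counts as a hit.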